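`CC(=O)[C:9]([C:10](C)=[O:2])=[C:5]=[O:1].[CH2:3]=[O:6]`

Two bonds have to be made, O2-C3 and C5-O6, and none has to be broken outright: `CC(=O)[C:9]([C:10](C)=[O:2])=[C:5]=[O:1].[CH2:3]=[O:6]>>CC(=O)[C:9]1=[C:10](C)[O:2][CH2:3][O:6][C:5]1=[O:1]`. As drawn, from left to right, this step is a [4+2] cycloaddition of an alpha-oxoketene with a carbonyl compound to a 1,3-dioxin-4-one. On the left stand two molecules. The first is `CC(=O)[C:9](=[C:5]=[O:1])[C:10](C)=[O:2]`, whose central carbon C9 carries the ketene unit and two acetyl groups; in the ketene unit, C5 is double-bonded to both C9 and O1. One of the two acetyl groups takes part through its carbonyl, where C10 is double-bonded to O2. The second molecule is formaldehyde, `[CH2:3]=[O:6]`, with C3 double-bonded to O6 and two hydrogens on C3. On the right stands one molecule, `CC(=O)[C:9]1=[C:10](C)[O:2][CH2:3][O:6][C:5]1=[O:1]`. Its six-membered ring holds four carbons and two oxygens. O2-C3 forms at the formaldehyde carbon, and C5-O6 forms at the ketene carbon. O2-C10 drops to a single bond. C9-C5 drops to a single bond. C3-O6 drops to a single bond. C10-C9 rises to a double bond. In the product, C3 is a methylene group between O2 and O6, C10 carries a methyl group, C9 carries the second acetyl group, and C5 carries O1 as a carbonyl oxygen. One set of geometries, optimised at B3LYP-D3(BJ)/def2-SVP, serves both levels; reaction energies are differences between the separate, relaxed molecules of the two sides; all energies are electronic energies in the gas phase. The reaction energy of this step is -36.1 kcal/mol at M06-2X/def2-TZVP, -33.7 kcal/mol at ωB97M-V/def2-TZVP: a shift of +2.4 kcal/mol. Over 473 counted steps of this class, shifts run from +1.2 kcal/mol to +2.5 kcal/mol in eight cases of ten, with a median of +1.9 kcal/mol; this step, one of those counted, lies inside that span. With a further step of this class in hand, its reaction energy at M06-2X/def2-TZVP plus 1.9 kcal/mol stands for the one at ωB97M-V/def2-TZVP; 0.7 kcal/mol is the margin (how far that span reaches from its median); it is the shift's spread that the margin measures: how near either level comes to the true value is another matter. On this step: -36.1 kcal/mol plus 1.9 kcal/mol gives -34.2 kcal/mol, where ωB97M-V/def2-TZVP gives -33.7 kcal/mol; the difference, 0.5 kcal/mol, is inside the margin.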